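The bonds to be made and broken are read off `C[C:8](=[O:4])[O:3][C@H:5]1CC[CH2:9]1>>C[C:8]([OH:4])=[O:3].C1C[CH:9]=[CH:5]1`: H9-O4 forms, while H9-C9 and C5-O3 break. As drawn, from left to right, this step is an ester pyrolysis (syn elimination of an acid from a carboxylic or carbonic ester). On the left stands one molecule, `C[C:8](=[O:4])[O:3][CH:5]1CC[CH2:9]1`, the acetate ester of cyclobutanol; on the right stand two, acetic acid, `C[C:8](=[O:3])[OH:4]`, and cyclobutene, `[CH:9]1=[CH:5]CC1`. In the ester, O3 links the carbonyl carbon C8 to C5, and O4 is the carbonyl oxygen; C8 also carries a methyl group. C5 and C9 are neighbours in the four-membered ring: C5 bears O3 and one hydrogen, while C9 bears H9 and a second hydrogen. On the product side, O4 is the hydroxyl oxygen of the acid and O3 its carbonyl oxygen: O3-C8 rises to a double bond and C8-O4 drops to a single bond. C9-C5 rises to a double bond, the alkene of cyclobutene. The reacting atoms H9, O4, C8, O3, C5 and C9 form a ring of six atoms at the transition state. Electronic energies in the gas phase are used throughout; both levels are run on one set of geometries, from B3LYP-D3(BJ)/def2-SVP; by reaction energy is meant the difference between the separate, relaxed molecules of the two sides. From B3LYP/def2-SVP to B3LYP-D3(BJ)/def2-SVP this step's reaction energy goes from 22.4 kcal/mol to 26.3 kcal/mol; the shift is +3.9 kcal/mol. For this class (220 counted steps), the median shift is +4.8 kcal/mol and eight of ten fall between +3.9 kcal/mol and +6.5 kcal/mol; this step is among those counted and lies at the lower end of that span. With a further step of this class in hand, its reaction energy at B3LYP/def2-SVP plus 4.8 kcal/mol stands for the one at B3LYP-D3(BJ)/def2-SVP; the margin is 1.7 kcal/mol (how far the span above reaches from its median); what the margin covers is the shift's spread among the counted steps, not the error of either level. For this step the rule yields 22.4 kcal/mol plus 4.8 kcal/mol, that is 27.2 kcal/mol, against 26.3 kcal/mol at B3LYP-D3(BJ)/def2-SVP, 0.9 kcal/mol away, inside the margin.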